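The forecaster could see the two drawn structures, `C[C:8](=[O:4])N[O:2][C:6](=O)O` and `C[C@:8]1([O:4][C:6](=O)O)N[O:2]1`, the list of bonds that change, and the method that was to be applied. No geometry of the saddle point, no energy and no bond order lay before it. The drawn structures already say a good deal. In the reactant, O2 links the nitrogen to the carboxyl carbon C6, and C8 carries a methyl group, the nitrogen and the doubly bonded O4. In the product, C8, the nitrogen and O2 make a ring of three atoms, and the carboxyl group hangs on O4. C8-O2 forms, C6-O4 forms, and C6-O2 breaks. C8-O4 drops to a single bond.

From this the forecaster reasoned that the demands on the molecule would be unfavourable. It thought O4 a weak nucleophile, and it thought C6 a carbon whose electrophilic character would be spread over its oxygen neighbours. The forecaster argued that C8 would have to give up its carbonyl character and its stabilisation by the nitrogen lone pair. The methyl group was expected to help hardly at all, and the hydroxyl group on C6 was expected to keep that carbon deactivated. The forecaster concluded that the product would lie high above the reactant, so that the transition state should look like the product. Both forming bonds were therefore expected to be fairly short at the saddle point. The forecaster pictured the migrating group rearranging around C6 before the small ring closes, so that C6-O4 should be the shorter of the two forming contacts. For the barrier it expected a very high value, since the amide stabilisation would be destroyed, since four heavy atoms would be forced into a cyclic arrangement, and since the small ring would be made in the same motion.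

The optimised saddle point is the place to begin. Its reacting atoms C8, O2, C6 and O4 form a ring of four atoms, and it has a single imaginary frequency of 651i cm-1. The ring-closing contact is the one to look at next: the geometry shows a C8-O2 distance of 1.67 Å at the transition state. For this contact, the forecast of 1.95 Å for C8-O2 is 0.28 Å longer than the calculated value. The contact that carries the migrating group to its new oxygen appears with a C6-O4 distance of 1.78 Å. The forecast of 1.85 Å for C6-O4 is 0.07 Å longer than the calculated value and counts as a hit. Set side by side, C8-O2 at the transition state, 1.67 Å, is shorter than C6-O4, 1.78 Å. The forecast that C6-O4 would be the shorter of the two forming contacts therefore does not hold. The bond that is given up at C6 can be placed next to its replacement, and here C6-O4 at the transition state, 1.78 Å, and C6-O2, 1.75 Å, are about the same.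

How far each bond has come is a question for the bond orders, and a convention is needed for them: charges are IAO charges and bond orders are Wiberg bond orders in the IAO basis, at B3LYP-D3(BJ)/def2-SVP. On that footing, C8-O2 has made 51% of its change in bond order at the transition state, and C6-O4 has made 41% of its change in bond order. For the breaking bond, C6-O2 has made 54% of its change in bond order. The carbonyl bond of the former amide is found as C8-O4 with a bond order of 1.32. As an overall figure, the three forming and breaking bonds have made 49% of their change in bond order on average, and the analysis assigns a synchronicity of 0.92 at the transition state. Along the path the bonds change in one stage. Regarding the place of the saddle point on the path, the blind forecast that the transition state would be late does not hold: the saddle point is central.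

The charges on the four ring atoms can be read in pairs. C8 carries a charge of 0.44 e on C8 at the reactant end of the path and a charge of 0.51 e on C8 at the transition state. O2 carries a charge of -0.25 e on O2 at the reactant end of the path and a charge of -0.32 e on O2 at the transition state.

There remain the energies, for which one convention applies: what follows is electronic energy at M06-2X/def2-TZVP on geometries from B3LYP-D3(BJ)/def2-SVP in the gas phase wherever nothing else is named, with each barrier counted from the minimum at the reactant end of the path. The two minima are separated by a reaction energy in electronic energy between the minima at the two ends of the path at M06-2X/def2-TZVP//B3LYP-D3(BJ)/def2-SVP in the gas phase that comes to 20.4 kcal/mol. The climb to the four-membered saddle point comes out as a barrier of 74.3 kcal/mol in electronic energy above the minimum at the reactant end of the path at M06-2X/def2-TZVP//B3LYP-D3(BJ)/def2-SVP in the gas phase. Against this number, the blind forecast of 58.0 kcal/mol for the barrier in electronic energy above the minimum at the reactant end of the path at M06-2X/def2-TZVP//B3LYP-D3(BJ)/def2-SVP in the gas phase lies 16.3 kcal/mol under the calculated value.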